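`CC[B:5](CC)[CH2:2]/[CH:3]=[CH:4]/OC(F)(F)F>>CC[B:5](CC)[C@@H:4](OC(F)(F)F)[CH:3]=[CH2:2]`

`CC[B:5](CC)[CH2:2]/[CH:3]=[CH:4]/F>>CC[B:5](CC)[C@@H:4](F)[CH:3]=[CH2:2]`

As drawn, from left to right, either reaction is a 1,3-borotropic shift of an allylboron compound.

What stays the same in both reactions is the boron centre and the three-carbon chain it sits on. In the trifluoromethoxy member and in the fluoro member, the starting molecule has B5 carrying two ethyl groups and the methylene carbon C2. Next along the chain comes C3, which shares a double bond with C4. The bond work is the same in each case: B5-C4 forms and B5-C2 breaks. Along the chain, C2-C3 rises to a double bond and C3-C4 drops to a single bond. The two ethyl groups stay on boron throughout.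

The one change is the group on C4. The trifluoromethoxy member has a trifluoromethoxy group there, tied to C4 through its oxygen, while the fluoro member has a fluorine atom on that carbon. The varied group therefore sits directly on a reacting atom, the carbon that takes up boron. C3 is the neighbour, and C2, the carbon that gives boron up, stands two bonds away from C4. Each product is again an allylboron compound, now with a terminal double bond. Its C4 holds boron, hydrogen, C3 and the varied group, and is drawn as one stereoisomer.

At 1.0 kcal/mol or less a gap counts as too close to call; the numbers compared are electronic energies in the gas phase; the geometries come from B3LYP-D3(BJ)/def2-SVP for both levels; both members' barriers are counted from the reactant at its lowest located minimum.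

At B3LYP/def2-SVP one finds a barrier of 16.7 kcal/mol for the trifluoromethoxy member and of 18.5 kcal/mol for the fluoro member; the trifluoromethoxy member's is the lower by 1.8 kcal/mol.

The trifluoromethoxy member comes to a barrier of 14.5 kcal/mol at B3LYP-D3(BJ)/def2-SVP, the fluoro member to one of 16.5 kcal/mol; the gap is 2.0 kcal/mol, and the lower barrier is the trifluoromethoxy member's.

Set against B3LYP/def2-SVP, B3LYP-D3(BJ)/def2-SVP moves the trifluoromethoxy member's barrier by -2.2 kcal/mol and the fluoro member's by -2.0 kcal/mol: the gap (the fluoro member's barrier less the trifluoromethoxy member's) goes from +1.8 kcal/mol to +2.0 kcal/mol and so moves by 0.2 kcal/mol.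

For the 90 pairs counted in this class, which 91 reactions make up, the sizes of the moves have these medians: 2.5 kcal/mol for a barrier, 0.8 kcal/mol for a gap; for eight of ten gaps the move is 1.1 kcal/mol or less; of the 57 pairs whose gap is called at B3LYP/def2-SVP, the order is kept at B3LYP-D3(BJ)/def2-SVP by 52, turned round by none and too close to call for 5; this pair is among those counted.

Should a further pair of this class come up, carry the gap over from B3LYP/def2-SVP to B3LYP-D3(BJ)/def2-SVP unchanged and allow 1.1 kcal/mol, which covers eight cases of ten; a single barrier is another matter: its median move, 2.5 kcal/mol, is at least twice the gap's, 0.8 kcal/mol; these numbers are on the change of level alone, not on how true either level is.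

Here the gap moves by 0.2 kcal/mol and so lies within the 1.1 kcal/mol that eight of ten keep; the order of the two holds, with the trifluoromethoxy member the lower at B3LYP/def2-SVP as at B3LYP-D3(BJ)/def2-SVP.

How often such an estimate holds was counted on some computed cases of the class; for further cases it may hold less often.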